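`C[S@@H+:3][Si-:9](c1cc(F)cc(F)c1)c1cc(F)cc(F)c1`

Start with what hangs on the two reacting atoms. Silicon Si9 carries two phenyl rings, and each ring has a fluorine at both positions meta to silicon, which makes four fluorines in the molecule and leaves three ring carbons of each ring bearing hydrogen. Sulfur S3 carries a methyl group and a hydrogen, H3, and S3 and Si9 are joined to each other by a single bond as drawn. The reaction is `C[S@@H+:3][Si-:9](c1cc(F)cc(F)c1)c1cc(F)cc(F)c1>>C[S:3][SiH:9](c1cc(F)cc(F)c1)c1cc(F)cc(F)c1`. The step drawn here, read from left to right, is a shift of a hydrogen from sulfur to silicon in the Lewis adduct of a silylene with a single thiol molecule, the second half of the insertion into the S-H bond, computed in the gas phase.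

The reactant, `C[SH+:3][Si-:9](c1cc(F)cc(F)c1)c1cc(F)cc(F)c1`, is drawn with separated formal charges, plus on S3 and minus on Si9, and the molecule as a whole is neutral. In this drawing S3 has three neighbours, the methyl carbon, H3 and Si9, and its configuration is written out as a defined one. Si9 also has three neighbours, the two ring carbons and S3. In the step, Si9-H3 forms and S3-H3 breaks, and H3 passes from sulfur to silicon. The product, `C[S:3][SiH:9](c1cc(F)cc(F)c1)c1cc(F)cc(F)c1`, carries no formal charges. There S3 has two neighbours, the methyl carbon and Si9, and no hydrogen. Si9 has four neighbours, the two ring carbons, S3 and the former H3.

A solvent model enters by single points alone, on the geometries optimised in the gas phase; every barrier is taken from the reactant at its lowest located minimum; the level is B3LYP-D3(BJ)/def2-SVP throughout, and the kind of energy is electronic. This step's barrier stands at 14.3 kcal/mol in the gas phase and at 16.3 kcal/mol in a conductor-like polarizable continuum model of toluene; the shift with the change of medium is +2.0 kcal/mol. In the class as counted, 141 steps, the same change of medium shifts the barrier by +2.0 kcal/mol in the median, and by +1.5 kcal/mol to +2.4 kcal/mol in eight of ten; this step is one of the counted; it lies within that span. For a further step that belongs to this class, add 2.0 kcal/mol to the value in the gas phase, and the result estimates that step's barrier in the conductor-like model of toluene; that estimate has a margin of 0.5 kcal/mol, the span's greatest distance from the median; the margin is on the shift alone, not on how true the continuum model is. Put to this step, the rule gives 14.3 kcal/mol plus 2.0 kcal/mol, or 16.3 kcal/mol: to the tenth the barrier computed in the conductor-like model of toluene; the barrier in the gas phase, left as it is, lies 2.0 kcal/mol from the value computed in the conductor-like model of toluene.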